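On seeing `[H]/N=c1/n(O)[cH:6][cH:4][n:2]1C` and `[H]/N=C1/N(O)[C@@H:6]2[CH-:4][N@+:2]12C`, the forecaster thought of a ring that simply folds across itself. As drawn, the reactant is a five-membered ring in which the methyl-bearing N2 is bonded to C4, C4 to C6, and C6 to the nitrogen that carries the hydroxyl group. The one new bond is N2-C6, which forms across the ring. N2, C4 and C6 then make up a three-membered ring in the product, joined along N2-C6 to a four-membered ring that contains the imine carbon. In the drawn product N2 carries a formal positive charge and C4 a formal negative charge.

The forecaster reasoned that the cyclic delocalisation of the ring would be given up in this closure. It reasoned that two small rings would have to be made at once, and that charge would be separated where none was separated in the drawn reactant. The forecaster judged that neither the hydroxyl group nor the exocyclic imine would steady a carbanion at C4. From these points it expected a barrier above those of ordinary bond-forming steps, and it expected a product lying close in energy to the transition state. A climb of that kind should, the forecaster argued, put the transition state late on the way to the bicyclic product. The new bond was therefore expected to be already close to a stretched single bond at that point.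

The geometry comes before the energies. In the optimised saddle point the reacting atoms form a ring of three atoms, with N2-C6 measuring 1.78 Å at the transition state; the path then ends with N2-C6 measuring 1.49 Å at the product end of the path. On this distance, the blind forecast of 1.85 Å for N2-C6 at the transition state was 0.07 Å too long, which counts as a hit.

The height of the climb is the next question, and it needs a convention: unless something else is named, an energy here is an electronic energy at M06-2X/def2-TZVP on geometries from B3LYP-D3(BJ)/def2-SVP in the gas phase, and a barrier is counted from the minimum at the reactant end of the path. The calculation finds a 108.0 kcal/mol barrier in electronic energy above the minimum at the reactant end of the path at M06-2X/def2-TZVP//B3LYP-D3(BJ)/def2-SVP in the gas phase. The blind forecast of 75.0 kcal/mol for the barrier in electronic energy above the minimum at the reactant end of the path at M06-2X/def2-TZVP//B3LYP-D3(BJ)/def2-SVP in the gas phase was 33.0 kcal/mol too low. Between the two minima lies a 91.7 kcal/mol reaction energy in electronic energy between the minima at the two ends of the path at M06-2X/def2-TZVP//B3LYP-D3(BJ)/def2-SVP in the gas phase. At this level the product lies further below the transition state than the forecaster expected.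

What remains is how far the bonding has moved at the saddle point. For this, bond orders are Wiberg bond orders in the IAO basis and charges are IAO charges, at B3LYP-D3(BJ)/def2-SVP. The three-membered ring there shows a bond order of 0.54 for N2-C6 at the transition state, a bond order of 1.37 for C6-C4 and a bond order of 0.91 for N2-C4. The charges on the two atoms being joined can be followed from the starting minimum, which has C6 with a charge of -0.11 e at the reactant end of the path and N2 with a charge of -0.14 e. The saddle point has C6 with a charge of 0.10 e at the transition state and N2 with a charge of -0.09 e. In the computed path along the path the bonds change in one stage, and N2-C6 stands at 60% of its change in bond order at the transition state. As to the place of the saddle point on the path, the blind forecast that the transition state would be late does not hold: this is a central transition state.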